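`CCC(=O)/[CH:6]=[CH:2]/[O:5][CH2:9]/[CH:3]=[CH:4]/C>>CCC(=O)[C@@H:6]([C@@H:4](C)[CH:3]=[CH2:9])[CH:2]=[O:5]`

`C/[CH:4]=[CH:3]/[CH2:9][O:5]/[CH:2]=[CH:6]/C1CC1>>C[C@H:4]([CH:3]=[CH2:9])[C@@H:6](C1CC1)[CH:2]=[O:5]`

One class holds both reactions shown: taken from left to right as drawn, either one is a Claisen-type [3,3]-sigmatropic rearrangement of an allyl vinyl or allyl aryl ether, sulfide or amine.

One change separates the two: the group on C6 is propanoyl in the propanoyl member and cyclopropyl in the cyclopropyl member. Left-hand side, both members: an open-chain ether in which O5 joins C2 to C9, with a double bond C6-C2 at one end of the chain and a double bond C3-C4 at the other. Right-hand side, both members: an open-chain aldehyde, with C2 and O5 as its carbonyl group and a terminal vinyl group made of C3 and C9. Bonds: C6-C4 is the new bond, and O5-C9 is lost. C2-O5 rises to a double bond and C9-C3 rises to a double bond. C6-C2 drops to a single bond and C3-C4 drops to a single bond. Where the changed group sits: directly on C6, on both sides of each reaction. C6 is an atom whose bonds change: on the left-hand side it is a doubly bonded carbon, on the right-hand side a singly bonded carbon joined to C2, C4 and the group.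

A difference of 1.0 kcal/mol or less is too close to call; above that, the lower reaction energy is the more negative or less positive one; the structures of reactants and products were optimised once, in the gas phase, and both media use them; what is compared throughout is the electronic reaction energy at B3LYP-D3(BJ)/def2-SVP; for both members the reaction energy is taken between the reactant and the product, each at its lowest located minimum, right-hand side less left-hand side.

The reaction energies in the gas phase are -7.5 kcal/mol (the propanoyl member) and -13.4 kcal/mol (the cyclopropyl member); the difference comes to 5.9 kcal/mol, and the lower value belongs to the cyclopropyl member.

The propanoyl member's reaction energy in a conductor-like polarizable continuum model of toluene amounts to -7.8 kcal/mol, the cyclopropyl member's to -13.9 kcal/mol, so that the cyclopropyl member lies 6.1 kcal/mol lower.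

The cyclopropyl member's reaction energy less the propanoyl member's equals the energy of an exchange on paper, in which the cyclopropyl member's reaction runs forwards and the propanoyl member's backwards.

The shifts from the gas phase to the conductor-like model of toluene are -0.3 kcal/mol (the propanoyl member) and -0.5 kcal/mol (the cyclopropyl member); the difference reads -5.9 kcal/mol in the gas phase and -6.1 kcal/mol in the conductor-like model of toluene and so changes by 0.2 kcal/mol.

For this class the count runs over 1,477 pairs, which draw on 1,515 reactions: a pair's difference changes by a median of 0.3 kcal/mol, against 0.6 kcal/mol for a reaction energy alone, both as sizes; in eight pairs out of ten the change is 0.6 kcal/mol or less; for the 1,083 pairs that can be ranked in the gas phase, the ranking in the conductor-like model of toluene is the same in 1,015, reversed in none and too close to call in 68; this pair is part of that count.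

On a further pair from this class, estimate the difference in the conductor-like model of toluene by the one in the gas phase; eight times out of ten the two lie within 0.6 kcal/mol; the lower member stays the lower in 1,015 of 1,083 pairs that can be ranked; one reaction energy alone shifts by 0.6 kcal/mol in the median, at least double the 0.3 kcal/mol of a difference; the counts compare one setting with the other and give no verdict on the continuum model.

This pair's own difference changes by 0.2 kcal/mol between the two settings, within the rule's 0.6 kcal/mol; in the gas phase as in the conductor-like model of toluene, the lower reaction energy belongs to the cyclopropyl member.

How often such an estimate holds was counted on some computed cases of the class; for further cases it may hold less often.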